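In `CC(C)/[CH:8]=[S+:2]/[O-:1].C/[CH:7]=[CH:6]/OC(F)(F)F>>CC(C)[C@@H:8]1[S:2][O:1][C@@H:7](C)[C@@H:6]1OC(F)(F)F`, the bonds that have to be made are C8-C6 and O1-C7. C8, which carries the isopropyl group, joins C6, which carries the trifluoromethoxy group, and O1 joins C7, which carries the methyl group. C6-C7 drops to a single bond, and C8-S2 drops to a single bond. S2 stays bonded to C8 and O1, so a ring of five atoms closes through C8, S2, O1, C7 and C6. The step drawn here, read from left to right, is a 1,3-dipolar cycloaddition of a sulfine (a thiocarbonyl oxide) to an alkene. At the saddle point the reacting atoms form a ring of five atoms, and the transition state is exo, with the methyl group as the reference group. This saddle point and the minima on both sides were optimised at B3LYP-D3(BJ)/def2-SVP in gas phase; every other level here is a single point on those geometries.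

What does the move to M06-2X/6-31G(d) do to the barrier, and what does the move to ωB97X-D/def2-SVP do? How high is the barrier at each level? And what is the reaction energy at each of them? Energies are given in electronic energy at B3LYP-D3(BJ)/def2-SVP in the gas phase, unless something else is named, and a barrier is counted from the separated molecules. The shifts come ahead of the barriers themselves. Set against B3LYP-D3(BJ)/def2-SVP, M06-2X/6-31G(d)//B3LYP-D3(BJ)/def2-SVP raises the barrier, counted from the separated molecules, by 3.3 kcal/mol, both in electronic energy in the gas phase. For the remaining level, set against B3LYP-D3(BJ)/def2-SVP, ωB97X-D/def2-SVP//B3LYP-D3(BJ)/def2-SVP raises the barrier, counted from the separated molecules, by 4.9 kcal/mol, both in electronic energy in the gas phase. As for the barriers themselves, with the saddle point and the minima on both sides kept as optimised at B3LYP-D3(BJ)/def2-SVP, the barrier in electronic energy above the separated molecules in the gas phase comes to 7.8 kcal/mol at B3LYP-D3(BJ)/def2-SVP, 11.0 kcal/mol at M06-2X/6-31G(d) and 12.7 kcal/mol at ωB97X-D/def2-SVP.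

The step ends in the ring product `CC(C)[C@@H]1SO[C@@H](C)[C@@H]1OC(F)(F)F`, and its energy relative to the two reactants is the remaining question. For the level of the optimisation, the calculation arrives at a reaction energy in electronic energy between the separate, relaxed molecules of the two sides at B3LYP-D3(BJ)/def2-SVP in the gas phase that comes to -46.2 kcal/mol. Next comes a reaction energy in electronic energy between the separate, relaxed molecules of the two sides at M06-2X/6-31G(d)//B3LYP-D3(BJ)/def2-SVP in the gas phase that comes to -54.3 kcal/mol. Last comes a reaction energy in electronic energy between the separate, relaxed molecules of the two sides at ωB97X-D/def2-SVP//B3LYP-D3(BJ)/def2-SVP in the gas phase that comes to -51.5 kcal/mol. Outside that comparison, ωB97M-V/def2-TZVP, which benchmarks usually find more accurate, gives this step a barrier of 19.4 kcal/mol and a reaction energy of -37.0 kcal/mol on the same geometries.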